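The bonds to be made and broken, named by atom label, can be read straight from the drawn reaction: `C/[C:8](C[CH:6]=[C:4]=O)=[CH:7]\O>>C[C:8]12C[CH:6]1[C:4](=O)[CH:7]2O`. The class of this step gathers steps that start from one molecule, drawn from a public data set and recomputed at one level, in each of which, as here, two carbon-carbon bonds form and two carbon-carbon double bonds become single bonds. The sorting looks at the changing bonds and at which of them share an atom, at nothing beyond in the molecule; the members hold up to 9 non-hydrogen atoms. C8-C6 and C7-C4 are the two bonds to make, and the two to give up are the double bonds C8-C7 and C6-C4. The starting molecule is an open chain with an enol at one end and a ketene at the other. In the enol part, C7 bears the hydroxyl group and one hydrogen, and C8 bears a methyl group. In the ketene part, C6 bears one hydrogen, and C4 carries a double bond to oxygen as well as its double bond to C6. One methylene group links C8 to C6. C8-C6 forms across that methylene group, and C7-C4 forms between the hydroxyl-bearing carbon and the central carbon of the ketene. C8-C7 drops to a single bond, and C6-C4 drops to a single bond. The product is a bicyclic ketone, with a new ring of three carbons and a new ring of four carbons sharing C8-C6. In it C4 is a ketone carbon, C7 a carbon with hydroxyl and hydrogen, C8 a carbon with methyl and no hydrogen, and C6 a carbon with one hydrogen. The two barriers told here count from the minimum at the reactant end of the path; in this class one molecule passes through the saddle point; all at B3LYP-D3(BJ)/def2-SVP in the gas phase, the geometries and harmonic frequencies too. The zero-point energy is the vibrational energy left at absolute zero; the saddle point's share less the starting point's is added to the electronic barrier. This step has an electronic barrier of 22.6 kcal/mol; with zero-point energy it stands at 22.7 kcal/mol: a correction of +0.1 kcal/mol. 45 steps counted for the class: a median correction of -1.7 kcal/mol, four in five between -2.5 kcal/mol and -0.2 kcal/mol; this step's correction lies over that range. An estimate for a further step of the class: its electronic barrier with 1.7 kcal/mol taken off, give or take 1.5 kcal/mol; at least four counted steps in five bear that out. Here: 20.9 kcal/mol with the median correction, 22.7 kcal/mol by the calculation: 1.8 kcal/mol apart, outside the margin.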